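`C/[N:9]=[CH:2]/[CH:5]=[CH:4]\[O:6][C:1](=O)c1ccco1>>C[N:9](/[CH:2]=[CH:5]\[CH:4]=[O:6])[C:1](=O)c1ccco1`

`C[Si](C)(C)C[C:1](=O)[O:6]/[CH:4]=[CH:5]\[CH:2]=[N:9]\C>>C[Si](C)(C)C[C:1](=O)[N:9](C)/[CH:2]=[CH:5]\[CH:4]=[O:6]`

The two reactions shown share their class: either one, taken from left to right as drawn, is a 1,5-shift of an acyl group from oxygen to nitrogen.

Both members carry the same five-atom chain, N9, C2, C5, C4, O6, with a methyl group on N9, and the same acyl carbon C1 with its carbonyl oxygen. On the left-hand side of each reaction the chain is an enol ester joined to an imine: O6 is bonded to C1 and to C4, C4 is double-bonded to C5, C5 is single-bonded to C2, and C2 is double-bonded to N9. On the right-hand side C1 is bonded to N9, now an amide nitrogen, and the chain ends in an aldehyde at C4. The new bond is N9-C1; the bond that is gone is O6-C1. C2-C5 rises to a double bond and C4-O6 rises to a double bond, while N9-C2 drops to a single bond and C5-C4 drops to a single bond. The one group that changes stands on C1. In the 2-furyl member it is a five-membered furan ring, joined to C1 through the ring carbon next to the ring oxygen. In the (trimethylsilyl)methyl member it is a methylene carbon bonded to C1 and to a silicon that carries three methyl groups. On both sides of each reaction this group sits on C1, an atom whose bonds change, with C1 between it and O6 on the left-hand side and between it and N9 on the right-hand side.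

Either member's reaction energy is a difference between the reactant and the product, each at its lowest located minimum: right-hand side less left-hand side; structures are not part of the comparison: reactants and products are those optimised at B3LYP-D3(BJ)/def2-SVP for both levels; the four reaction energies are electronic energies, computed for the gas phase; which member has the lower, that is the more negative, reaction energy is said only for differences above 1.0 kcal/mol.

At B3LYP/def2-SVP the 2-furyl member shows a reaction energy of -4.2 kcal/mol, the (trimethylsilyl)methyl member one of -2.6 kcal/mol: the 2-furyl member is lower in reaction energy by 1.6 kcal/mol.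

The reaction energies at B3LYP-D3(BJ)/def2-SVP are -7.5 kcal/mol (the 2-furyl member) and -6.1 kcal/mol (the (trimethylsilyl)methyl member), so that the 2-furyl member lies 1.4 kcal/mol lower.

The (trimethylsilyl)methyl member's reaction energy less the 2-furyl member's equals the energy of an exchange on paper, in which the (trimethylsilyl)methyl member's reaction runs forwards and the 2-furyl member's backwards.

The 2-furyl member's reaction energy shifts by -3.3 kcal/mol between B3LYP/def2-SVP and B3LYP-D3(BJ)/def2-SVP; the (trimethylsilyl)methyl member's shifts by -3.5 kcal/mol; the difference reads +1.6 kcal/mol at B3LYP/def2-SVP and +1.4 kcal/mol at B3LYP-D3(BJ)/def2-SVP and so changes by 0.2 kcal/mol.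

Within the class (170 counted pairs from 149 reactions), by size, reaction energies shift by 2.9 kcal/mol in the median and differences change by 0.6 kcal/mol; eight in ten differences change by no more than 2.2 kcal/mol; of 112 pairs with a lower member at B3LYP/def2-SVP, that member is still the lower at B3LYP-D3(BJ)/def2-SVP in 101, the other one in none, and the call is too close in 11; this pair was itself counted.

Given a further pair from this class, take the difference at B3LYP-D3(BJ)/def2-SVP to be its value at B3LYP/def2-SVP: within 2.2 kcal/mol of that value eight times out of ten; in 101 of the 112 ranked pairs the lower member stays the same; one reaction energy alone shifts by 2.9 kcal/mol in the median, at least double the 0.6 kcal/mol of a difference; agreement between the two settings is counted; the accuracy of either level is a separate matter.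

In this pair the difference changes by 0.2 kcal/mol, within the rule's 2.2 kcal/mol; the ranking is the same both times: the 2-furyl member lies lower at B3LYP/def2-SVP and at B3LYP-D3(BJ)/def2-SVP.

How often such an estimate holds was counted on some computed cases of the class; for further cases it may hold less often.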